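`Cl[C:8][CH2:2]Cc1ccccc1`

With H2-C8 to be made and H2-C2 to be broken in `Cl[C:8][CH2:2]Cc1ccccc1>>Cl/[CH:8]=[CH:2]\Cc1ccccc1`, what does each reacting atom carry on either side of the arrow, and what barrier belongs to this step? The step drawn here, read from left to right, is a 1,2-shift of hydrogen in a singlet carbene.

The bond that forms is H2-C8, the bond that breaks is H2-C2, and C2-C8 rises to a double bond. All three bonds lie among the atoms H2, C2 and C8.

The reactant is neutral, and its reacting part is an open chain. C8 stands at its end and is the carbene carbon: as drawn, it has two neighbours, the chlorine atom and C2, and it carries no hydrogen. C2 is a methylene carbon: it bears H2 and one further hydrogen that has no label, and it is bonded to C8 on one side and to a second methylene carbon on the other. This second methylene carbon also has no label, and it joins C2 to a phenyl ring, a six-membered ring of carbon atoms. The ring, the unlabelled methylene carbon and the chlorine atom stand outside the list of changing bonds, and the chlorine atom is on C8 on both sides of the arrow. The drawn structures carry no formal charge on any atom. H2 is bonded to C2 in the reactant, and its new partner C8 is the direct neighbour of C2, so no bond between two carbon atoms has to be made or broken, and the carbon skeleton stays as drawn.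

The product has the new H2-C8 bond and a C2-C8 double bond. C8 now bears the chlorine atom and the former H2; C2 now bears its unnamed hydrogen and the benzyl group. As drawn, the chlorine atom and the benzyl group stand cis across the double bond.

In this class one molecule passes through the saddle point; level, geometries and harmonic frequencies: B3LYP-D3(BJ)/def2-SVP; an ideal gas, 298.15 K, 1 atm; barriers count from the reactant at its lowest located minimum. From electronic to Gibbs free energy a barrier adds three changes: zero-point energy, thermal enthalpy, and entropy times minus the temperature. This reaction's barrier: 8.6 kcal/mol in electronic energy, 7.6 kcal/mol in free energy; the correction is -1.0 kcal/mol. Four in five of 117 counted reactions of the class show a correction from -2.6 kcal/mol to -0.8 kcal/mol, median -1.6 kcal/mol; here it lies inside that range. For a further reaction of the class: its electronic barrier less 1.6 kcal/mol, margin 1.0 kcal/mol: enough in at least four of five counted reactions. Here: 8.6 kcal/mol less 1.6 kcal/mol leaves 7.0 kcal/mol, against 7.6 kcal/mol computed: 0.6 kcal/mol apart, inside the margin.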